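`CO[c:7]1[cH:8][cH:6]o[cH:3]1.c1csc([CH:2]=[O:5])c1>>CO[C:7]1=[CH:8][C@H:6]2O[C@@H:3]1[C@@H:2](c1cccs1)[O:5]2` A furan ring bearing a methoxy group meets the aldehyde group of a thiophene carbaldehyde. Two bonds form, C3-C2 and C6-O5, and they close an oxygen-bridged bicyclic acetal whose remaining ring double bond carries the methoxy group. The reacting atoms make up a ring of six atoms at the endo transition state. In the calculation, where the path begins, the two partners lie side by side in one complex.

Bond by bond, the Wiberg order (IAO basis, at B3LYP-D3(BJ)/def2-SVP) at the reactant end of the path, then at the transition state, then at the product end: C3-C2 0.02, 0.59, 0.91; C6-O5 0.01, 0.37, 0.89; C7-C8 1.22, 1.48, 1.73; C3-C7 1.52, 1.13, 0.97; C8-C6 1.60, 1.27, 1.00; C2-O5 1.83, 1.31, 0.97. C3-C2 joins the furan carbon next to the methoxy-bearing carbon to the aldehyde carbon, and C6-O5 joins the other furan carbon next to the ring oxygen to the aldehyde oxygen. By the computed orders, at the transition state C3-C2, which forms, has gone through 64% of its change in bond order, the most among the bonds that form or break, and C6-O5, which forms, through 41%, the least.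

The IAO charges on the labelled atoms, at B3LYP-D3(BJ)/def2-SVP, in e, again at the reactant end of the path, the transition state and the product end: C3 -0.05, 0.01, 0.06; C7 0.15, 0.22, 0.20; C8 -0.26, -0.27, -0.30; C6 0.04, 0.19, 0.26; C2 0.24, 0.12, 0.07; O5 -0.40, -0.50, -0.42. C2 is the aldehyde carbon, bonded to the thiophene ring, and O5 is the oxygen drawn double-bonded to it. The computed charges show that among the labelled atoms C2 and O5 have become more negative on the way to the transition state, by 0.12 e and 0.10 e, more than any other. C6 is the furan carbon that stands between the ring oxygen and C8 and bears one hydrogen. For this side of the furan, among the labelled atoms C6 has become more positive by 0.15 e on the way to the transition state, more than any other. Most of the shift in charge on the labelled atoms is done by the transition state. Added up over the changing bonds that end at one atom, the Wiberg orders at the reactant end of the path, at the transition state and at the product end come to: C2 (C3-C2 and C2-O5): 1.85, 1.90, 1.88, the same within 0.10 at all three; O5 (C6-O5 and C2-O5): 1.84, 1.68, 1.86, lowest at the transition state; C6 (C6-O5 and C8-C6): 1.61, 1.64, 1.89, at the transition state neither lowest nor highest by as much as 0.10. For the closure of the bicyclic acetal through C3-C2 and C6-O5 the calculation gives a barrier of 19.8 kcal/mol in electronic energy above the separated molecules at ωB97M-V/def2-TZVP//B3LYP-D3(BJ)/def2-SVP in the gas phase.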